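`Cl[C:7]#[N+:1][O-:4].COC(=O)[C:3](SC)=[CH2:6]`

The forecaster thought of a linear dipole meeting a carbon-carbon double bond as soon as the two structures went up on the board. It pictured C7 and O4 as the two ends of that dipole, with the alkene carbons C6 and C3 as the pair to be bridged.

Let us read the drawing together before we go on with that line of thought. C7 carries the chlorine and is joined to N1, and N1 is joined to O4. C3 carries the ester group and the methylthio group, and C3 is doubly bonded to C6, a bare methylene end. The bonds that form are C7-C6 and O4-C3, while C6-C3 drops to a single bond and C7-N1 drops to a double bond. The product has a five-membered ring made of C3, O4, N1, C7 and C6, and C3 has become a fully substituted ring carbon.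

The step drawn here, read from left to right, is a 1,3-dipolar cycloaddition of a nitrile oxide to an alkene.

Partner A is `[O-:4][N+:1]#[C:7]Cl`, which bears N1, O4 and C7, and partner B is `[CH2:6]=[C:3](SC)C(=O)OC`, which bears C3 and C6.

Now back to the forecaster and its reasoning from these groups. The forecaster reasoned that the ester would withdraw electrons and that the methylthio group would donate them. It argued that C3 could tolerate some partial charge or radical character. The forecaster judged C6 to be the more exposed and more nucleophilic end, so the bond from C7 to C6 should lead. The bond from O4 to the substituted carbon C3 was expected to lag well behind. At the saddle point the forecaster pictured C7-C6 as the shorter, partially formed contact and O4-C3 as the longer one. The forecaster concluded that the transition state would be early. For the height of the climb it inferred a barrier typical of a reactive nitrile oxide meeting a modestly activated alkene.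

Now the calculation, and we begin with the two contacts on which the ring closes. The optimised structure has C7-C6 at 2.25 Å at the transition state. The forecast of 2.18 Å for C7-C6 is 0.07 Å shorter than the calculated value and counts as a hit. We move across the board to the other contact, where the same structure has O4-C3 at 2.72 Å. For this contact, the forecast of 2.50 Å for O4-C3 is 0.22 Å shorter than the calculated value. In the finished ring we write down C7-C6 at 1.50 Å at the product end of the path and O4-C3 at 1.46 Å.

We turn to energy, and what follows is electronic energy at ωB97M-V/def2-TZVP on geometries from B3LYP-D3(BJ)/def2-SVP in the gas phase wherever nothing else is named, with each barrier counted from the separated molecules. The climb comes out in the calculation as a barrier in electronic energy above the separated molecules at ωB97M-V/def2-TZVP//B3LYP-D3(BJ)/def2-SVP in the gas phase that comes to 4.6 kcal/mol. The blind forecast of 11.0 kcal/mol for the barrier in electronic energy above the separated molecules at ωB97M-V/def2-TZVP//B3LYP-D3(BJ)/def2-SVP in the gas phase lies 6.4 kcal/mol over the calculated value. Across the whole step we then have a reaction energy in electronic energy between the separate, relaxed molecules of the two sides at ωB97M-V/def2-TZVP//B3LYP-D3(BJ)/def2-SVP in the gas phase that comes to -60.3 kcal/mol.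

What do the two molecules pay to reach that geometry? The electronic distortion energy of partner A at B3LYP-D3(BJ)/def2-SVP in the gas phase, 8.9 kcal/mol, is larger than that of partner B, 2.2 kcal/mol. Against those costs we write an electronic interaction energy of -13.1 kcal/mol between the two distorted partners at the transition state at B3LYP-D3(BJ)/def2-SVP in the gas phase.

Next come the frontier orbitals of the two molecules. Partner B offers the HOMO of partner B at -6.1 eV at B3LYP-D3(BJ)/def2-SVP, and partner A offers the LUMO of partner A at -0.7 eV at B3LYP-D3(BJ)/def2-SVP. The gap from the HOMO of partner A to the LUMO of partner B at B3LYP-D3(BJ)/def2-SVP, 5.7 eV, is larger than the gap from the HOMO of partner B to the LUMO of partner A at B3LYP-D3(BJ)/def2-SVP, 5.3 eV.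

We need one convention on the board now: charges are IAO charges and bond orders are Wiberg bond orders in the IAO basis, at B3LYP-D3(BJ)/def2-SVP. Partner B has given up 0.03 e of charge at the transition state, and partner A has taken up 0.03 e of charge at the transition state.

Let us look at the bonds themselves. We read off a bond order of 0.24 for C7-C6 at the transition state and a bond order of 0.10 for O4-C3. The three bonds of the old framework stand at a bond order of 2.09 for C7-N1, a bond order of 1.61 for C6-C3 and a bond order of 1.42 for O4-N1. C7-C6 has made 24% of its change in bond order, and O4-C3 has made 11% of its change in bond order. The two forming bonds have made 18% of their change in bond order on average. Along the path O4-C3 lags behind C7-C6, and along the path the bonds change in one stage. The blind forecast that the transition state would be early holds: the saddle point is early.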